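`CC(=O)OC[C:1](COC(C)=O)=[C:4]=O.C[C:8]#[CH:7]>>CC(=O)OC[C:1]1(COC(C)=O)[C:4](=O)[C:8](C)=[CH:7]1`

`CO[C:1](OC)=[C:4]=O.C[C:8]#[CH:7]>>CO[C:1]1(OC)[C:4](=O)[C:8](C)=[CH:7]1`

Each of the two reactions drawn here, read from left to right, is a [2+2] cycloaddition of a ketene with an alkyne to a cyclobutenone.

In the acetoxymethyl member and the methoxy member alike, the alkyne is propyne, whose terminal carbon C7 carries a hydrogen and whose internal carbon C8 carries a methyl group. In each member the other partner is a ketene: C1 is doubly bonded to C4, and C4 is doubly bonded to the ketene oxygen. Two bonds form in both reactions, C1-C7 and C4-C8, and they join C1 and C4 of the ketene to C7 and C8 of the alkyne. C1-C4 drops to a single bond, and C8-C7, a triple bond in propyne, is a double bond in the product. No bond is drawn as breaking outright.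

The one change between the members is the pair of groups on C1, an atom that gains a bond. The acetoxymethyl member carries two acetoxymethyl groups there, each attached through its methylene carbon. The methoxy member carries two methoxy groups there, each attached to C1 directly through its oxygen. Neither kind of group stands on C4, C7 or C8.

Each product is a cyclobutenone, a four-membered ring of carbon atoms holding a ketone and a ring double bond. In that ring, C1 is bonded to C4 and C7, C4 is the carbonyl carbon, and C8 bears the methyl group and is doubly bonded to C7. C1 keeps both of its groups in the product.

The zero of both barriers is the separated molecules; all barriers here come from one level, B3LYP-D3(BJ)/def2-SVP, in the gas phase; the geometries come from B3LYP-D3(BJ)/def2-SVP for both kinds of energy, the harmonic frequencies from the same level; two barriers that lie 1.0 kcal/mol or less apart count as too close to call; 298.15 K and 1 atm, ideal gas, are the conditions of the free energies; two freely moving molecules have become one body at the saddle point, which trades translation and rotation for vibration, and the free energy counts this trade where the electronic energy does not.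

The acetoxymethyl member comes to a barrier of 21.1 kcal/mol in electronic energy, the methoxy member to one of 9.5 kcal/mol; the methoxy member's is the lower by 11.6 kcal/mol.

In free energy, the acetoxymethyl member has a barrier of 34.2 kcal/mol and the methoxy member one of 20.8 kcal/mol: the two lie 13.4 kcal/mol apart, and the methoxy member has the lower barrier.

Going from electronic energy to free energy, the barrier of the acetoxymethyl member moves by +13.1 kcal/mol, that of the methoxy member by +11.3 kcal/mol; the methoxy member's barrier less the acetoxymethyl member's makes a gap of -11.6 kcal/mol before the change and of -13.4 kcal/mol after, a move of 1.8 kcal/mol.

Across 66 counted pairs of 59 reactions in this class, 11.6 kcal/mol is the median size of a barrier's move and 1.0 kcal/mol that of a gap's; eight of ten gaps move by 1.9 kcal/mol or less; of the 57 pairs whose gap is called in electronic energy, the order in free energy is the same in 51, the reverse in none and too close to call in 6; the count takes in this pair too.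

Turning to a further pair of the class, the gap in free energy is estimated as the gap in electronic energy, plus or minus 1.9 kcal/mol in eight cases of ten; a barrier by itself moves by 11.6 kcal/mol in the median, at least twice as far as a gap (1.0 kcal/mol); these numbers are on the change of the kind of energy alone, not on how true the harmonic treatment is.

This pair's own move of the gap, 1.8 kcal/mol, lies within the 1.9 kcal/mol that covers eight cases of ten; the pair's order holds: the methoxy member has the lower barrier in electronic energy and in free energy.

How often such an estimate holds was counted on some computed cases of the class; for further cases it may hold less often.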